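Note to self: read the drawing before touching any energy. Groups first: the step `COC(=O)[C:2](=[CH2:6])[CH2:1][CH2:3][C:8](C(F)(F)F)=[CH2:7]>>COC(=O)[C:2]([CH2:6][CH2:7][C:8](C(F)(F)F)=[CH2:3])=[CH2:1]` has an ester group on C2 and a trifluoromethyl group on C8. C2 is double-bonded to the methylene end C6, and C8 is double-bonded to the methylene end C7. Two methylene carbons, C1 and C3, link C2 to C8. Reading across, C6-C7 forms and C1-C3 breaks. C2-C1 rises to a double bond, and C3-C8 rises to a double bond. C6-C2 drops to a single bond, and C8-C7 drops to a single bond. In the product the ester group is still on C2 and the trifluoromethyl group is still on C8.

As drawn, from left to right, this step is a Cope rearrangement. The molecules on the two sides of this step are the same, though atoms have changed places: the step is degenerate.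

At the saddle point the reacting atoms form a ring of six atoms in the boat shape, lying roughly as in the boat form of cyclohexane. What should the barrier look like from the structures alone? The forecaster pictured C2 and C8 as the central carbons of two allyl halves. The forecaster reasoned that both groups could stabilise partial radical character at the saddle point. It expected that to take the barrier down somewhat. It reasoned that the boat should add a cost from eclipsing of the two allyl halves. It judged that this cost should outweigh what the groups take away. For the two ends, the forecaster reasoned that they would be one compound. It expected them to lie level in energy, with conformation the only possible difference.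

Now the height, and where to count it from. What follows is electronic energy at ωB97M-V/def2-TZVP on geometries from B3LYP-D3(BJ)/def2-SVP in the gas phase, with each barrier counted from the reactant at its lowest located minimum, wherever nothing else is named. The climb to the saddle point comes out as a 44.2 kcal/mol barrier in electronic energy above the reactant at its lowest located minimum at ωB97M-V/def2-TZVP//B3LYP-D3(BJ)/def2-SVP in the gas phase. The blind forecast of 38.0 kcal/mol for the barrier in electronic energy above the reactant at its lowest located minimum at ωB97M-V/def2-TZVP//B3LYP-D3(BJ)/def2-SVP in the gas phase proved 6.2 kcal/mol too low.

The end of the path offers a starting point of its own, with a 43.4 kcal/mol barrier in electronic energy above the minimum at the reactant end of the path at ωB97M-V/def2-TZVP//B3LYP-D3(BJ)/def2-SVP in the gas phase.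

Next, the same saddle point and minima at other levels. With the saddle point and the minima on both sides kept as optimised at B3LYP-D3(BJ)/def2-SVP, the barrier in electronic energy above the reactant at its lowest located minimum in the gas phase comes to 38.3 kcal/mol at B3LYP-D3(BJ)/def2-SVP, 42.7 kcal/mol at M06-2X/def2-TZVP, 40.4 kcal/mol at PBE0-D3(BJ)/def2-SVP, 44.7 kcal/mol at ωB97X-D/6-311+G(d,p) and 44.2 kcal/mol at ωB97M-V/def2-TZVP. Each shift below runs from the geometry's own level. Taking them one by one, in electronic energy in the gas phase, the change from B3LYP-D3(BJ)/def2-SVP to PBE0-D3(BJ)/def2-SVP//B3LYP-D3(BJ)/def2-SVP raises the barrier, counted from the reactant at its lowest located minimum, by 2.1 kcal/mol. Next in line, in electronic energy in the gas phase, the change from B3LYP-D3(BJ)/def2-SVP to M06-2X/def2-TZVP//B3LYP-D3(BJ)/def2-SVP raises the barrier, counted from the reactant at its lowest located minimum, by 4.4 kcal/mol. And for the last of the three, in electronic energy in the gas phase, the change from B3LYP-D3(BJ)/def2-SVP to ωB97X-D/6-311+G(d,p)//B3LYP-D3(BJ)/def2-SVP raises the barrier, counted from the reactant at its lowest located minimum, by 6.4 kcal/mol.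

Solvent comes last, four cases in all. To begin, going from the gas phase to a conductor-like polarizable continuum model of toluene at B3LYP-D3(BJ)/def2-SVP, in electronic energy, moves the barrier, counted from the reactant at its lowest located minimum, by 1.0 kcal/mol: the two values count as about the same. Staying with that solvent, going from the gas phase to the SMD (solvation model based on density) continuum model of toluene at B3LYP-D3(BJ)/def2-SVP, in electronic energy, lowers the barrier, counted from the reactant at its lowest located minimum, by 1.2 kcal/mol. Switching solvent, going from the gas phase to a conductor-like polarizable continuum model of acetonitrile at B3LYP-D3(BJ)/def2-SVP, in electronic energy, lowers the barrier, counted from the reactant at its lowest located minimum, by 2.0 kcal/mol. And with the second model of it, going from the gas phase to the SMD (solvation model based on density) continuum model of acetonitrile at B3LYP-D3(BJ)/def2-SVP, in electronic energy, lowers the barrier, counted from the reactant at its lowest located minimum, by 2.5 kcal/mol.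

Now where the step leads. The step ends with a reaction energy that comes to 0.0 kcal/mol in electronic energy between the reactant and the product, each at its lowest located minimum at ωB97M-V/def2-TZVP//B3LYP-D3(BJ)/def2-SVP in the gas phase. The blind forecast of 0.5 kcal/mol for the reaction energy in electronic energy between the reactant and the product, each at its lowest located minimum at ωB97M-V/def2-TZVP//B3LYP-D3(BJ)/def2-SVP in the gas phase proved 0.5 kcal/mol too high, which counts as a hit. The path shows a reaction energy that comes to -0.2 kcal/mol in electronic energy between the minima at the two ends of the path at ωB97M-V/def2-TZVP//B3LYP-D3(BJ)/def2-SVP in the gas phase. The path also shows a reaction energy that comes to -0.7 kcal/mol in electronic energy between the minima at the two ends of the path at B3LYP-D3(BJ)/def2-SVP in the gas phase.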